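Drawn with labels on the reacting atoms, the reaction is `C[C:1](=[S:4])[O:2][c:3]1cccc(Cl)c1>>C[C:1]([S:4][c:3]1cccc(Cl)c1)=[O:2]`.

On the left, C1 carries a methyl group, a double bond to S4 and a single bond to O2. O2 links C1 to C3, a carbon of the ring, and the ring holds a chlorine atom meta to C3. On the right, C1 carries the same methyl group and a double bond to O2, and S4 links C1 to the ring carbon C3. The ring has six carbon atoms on both sides, and the chlorine atom keeps its place on it. Neither side bears a formal charge.

As drawn, from left to right, this step is a 1,3 shift of an aryl group from oxygen to sulfur in O-aryl thiono compounds.

At C3, the drawing shows one partner exchanged for another: C3-S4 forms and C3-O2 breaks. S4 and O2 are both attached to C1, so the ring carbon passes between two atoms that share a neighbour. At C1 itself, O2-C1 rises to a double bond and C1-S4 drops to a single bond. The drawing names these bonds and gives no energies. It leaves open where on the path the transition state stands, how high it stands, and where the energy ends.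

For the energies that come now, unless something else is named, barriers are counted from the minimum at the reactant end of the path and given in electronic energy, in the gas phase, at B3LYP-D3(BJ)/def2-SVP. For the bonds, by bond order is meant the Wiberg bond order in the IAO basis. The calculation follows C3 with its two partners, S4 and O2: at 2% of the stretch of the path in which the bonds change, the electronic energy at B3LYP-D3(BJ)/def2-SVP in the gas phase is 16.1 kcal/mol above the minimum at the reactant end of the path, with C3-S4 at 2.59 Å (bond order 0.07), C3-O2 at 1.46 Å (0.90).

Where does the transition state lie? 49% of the stretch of the path in which the bonds change lies before the transition state.

How far have the two bonds at C3 changed by then? The two forming and breaking bonds have made 53% of their change in bond order at the transition state, on average: by that measure (under 40% early, over 60% late) it is central; where it lies on the way, in per cent of the stretch, is another measure. Along the path the bonds change in one stage.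

How high does the transition state stand? The climb comes out as a 41.4 kcal/mol barrier above the minimum at the reactant end of the path, in electronic energy at B3LYP-D3(BJ)/def2-SVP in the gas phase. Beside it stands a 43.3 kcal/mol barrier above the minimum at the reactant end of the path, in electronic energy at ωB97M-V/def2-TZVP//B3LYP-D3(BJ)/def2-SVP in the gas phase.

Past the transition state, the atoms to look at are again S4 and O2 around C3: at 76% of the stretch of the path in which the bonds change, the electronic energy at B3LYP-D3(BJ)/def2-SVP in the gas phase is 29.4 kcal/mol above the minimum at the reactant end of the path, with C3-S4 at 2.11 Å (bond order 0.86), C3-O2 at 2.11 Å (0.12).

The point at 76% of that stretch is not the path's end: its energy stands 40.4 kcal/mol above the minimum at the product end of the path. The calculation gives a reaction energy of -11.0 kcal/mol between the minima at the two ends of the path, in electronic energy at B3LYP-D3(BJ)/def2-SVP in the gas phase.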